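We begin with the ring of atoms in which the bonds change, and for that we put the step on the board: `C[C:2](=[CH2:3])[O:1][CH2:4][C:6]#[C:5]c1ccoc1>>C[C:2]([CH2:3][C:5](c1ccoc1)=[C:6]=[CH2:4])=[O:1]`. Let us read it slowly. In the reactant O1 carries C2 and C4, C2 is double-bonded to C3, and C4 is joined to C6, which is triple-bonded to C5; the furan ring stands on C5. At the saddle point the reacting atoms O1, C2, C3, C5, C6 and C4 form a ring of six atoms.

Going round the drawn structures, C3-C5 forms and O1-C4 breaks. C2-O1 rises to a double bond, C3-C2 drops to a single bond, C4-C6 rises to a double bond, and C6-C5 drops to a double bond. So the product has a ketone at C2 and three carbons in a row, C4, C6 and C5, joined by double bonds, with the furan ring still on C5. The step drawn here, read from left to right, is a propargyl Claisen-type [3,3]-sigmatropic rearrangement to an allene.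

The saddle point and the minima on both sides are optimised at B3LYP-D3(BJ)/def2-SVP, and every other level on our board is a single point on those geometries. How high does the saddle point stand above the reactant? And what does each single point give for the same structures?

The level is B3LYP-D3(BJ)/def2-SVP in the gas phase, the energies are given in electronic energy and a barrier is counted from the reactant at its lowest located minimum, unless something else is named. Our opening line on the board is a barrier of 28.2 kcal/mol above the reactant at its lowest located minimum, in electronic energy at B3LYP-D3(BJ)/def2-SVP in the gas phase. Beneath it we write a barrier of 27.5 kcal/mol above the reactant at its lowest located minimum, in electronic energy at B3LYP-D3(BJ)/def2-TZVP//B3LYP-D3(BJ)/def2-SVP in the gas phase. The third line holds a barrier of 29.5 kcal/mol above the reactant at its lowest located minimum, in electronic energy at PBE0-D3(BJ)/def2-SVP//B3LYP-D3(BJ)/def2-SVP in the gas phase. The fourth line carries a barrier of 28.9 kcal/mol above the reactant at its lowest located minimum, in electronic energy at PBE0-D3(BJ)/def2-TZVP//B3LYP-D3(BJ)/def2-SVP in the gas phase. We close the column with a barrier of 33.4 kcal/mol above the reactant at its lowest located minimum, in electronic energy at ωB97X-D/def2-TZVP//B3LYP-D3(BJ)/def2-SVP in the gas phase.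

Now we turn to the other end of the path and start a second column for the product. At its head stands a reaction energy of -25.3 kcal/mol between the reactant and the product, each at its lowest located minimum, in electronic energy at B3LYP-D3(BJ)/def2-SVP in the gas phase. Beneath it comes a reaction energy of -24.4 kcal/mol between the reactant and the product, each at its lowest located minimum, in electronic energy at B3LYP-D3(BJ)/def2-TZVP//B3LYP-D3(BJ)/def2-SVP in the gas phase. The third line has a reaction energy of -26.0 kcal/mol between the reactant and the product, each at its lowest located minimum, in electronic energy at PBE0-D3(BJ)/def2-SVP//B3LYP-D3(BJ)/def2-SVP in the gas phase. Then we write a reaction energy of -24.9 kcal/mol between the reactant and the product, each at its lowest located minimum, in electronic energy at PBE0-D3(BJ)/def2-TZVP//B3LYP-D3(BJ)/def2-SVP in the gas phase. The column closes with a reaction energy of -24.9 kcal/mol between the reactant and the product, each at its lowest located minimum, in electronic energy at ωB97X-D/def2-TZVP//B3LYP-D3(BJ)/def2-SVP in the gas phase.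

Back to the barriers, where we hold each single point against the geometry's own level, in the order of our column. On the second line, from B3LYP-D3(BJ)/def2-SVP to B3LYP-D3(BJ)/def2-TZVP//B3LYP-D3(BJ)/def2-SVP the barrier, counted from the reactant at its lowest located minimum, moves by 0.7 kcal/mol: the two values count as about the same; both barriers are in electronic energy in the gas phase. On the third line, from B3LYP-D3(BJ)/def2-SVP to PBE0-D3(BJ)/def2-SVP//B3LYP-D3(BJ)/def2-SVP the barrier, counted from the reactant at its lowest located minimum, rises by 1.3 kcal/mol; both barriers are in electronic energy in the gas phase. On the fourth line, from B3LYP-D3(BJ)/def2-SVP to PBE0-D3(BJ)/def2-TZVP//B3LYP-D3(BJ)/def2-SVP the barrier, counted from the reactant at its lowest located minimum, moves by 0.7 kcal/mol: the two values count as about the same; both barriers are in electronic energy in the gas phase. And at the foot of the column, from B3LYP-D3(BJ)/def2-SVP to ωB97X-D/def2-TZVP//B3LYP-D3(BJ)/def2-SVP the barrier, counted from the reactant at its lowest located minimum, rises by 5.2 kcal/mol; both barriers are in electronic energy in the gas phase.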